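Here is the problem for the board: `[H]/[N:1]=[C:4](\N)C(=C)O.N[NH:6][CH2:2][CH3:8]>>[CH2:8]=[CH2:2].C=C(O)[C:4](N)([NH2:1])[NH:6]N`. How high is the barrier, and which is further along at the transition state, N6-C4 or C8-H8? We want the answer in the following convention. The RGD1 data set gives the saddle point and the energies: electronic energies at B3LYP-D3/TZVP in the gas phase, each side as the set optimised it, each molecule on its own. Ours, on the set's geometries, are the bond orders (Wiberg, IAO basis) and the IAO charges, at B3LYP-D3(BJ)/def2-SVP. The set assigned the saddle point to this reaction with a trained classifier, and it reports no path followed from it at a DFT level.

We begin with the drawn structures. In `[H]/[N:1]=[C:4](\N)C(=C)O` the imine nitrogen N1 is doubly bonded to C4. In `N[NH:6][CH2:2][CH3:8]` the nitrogen N6 carries an ethyl group, C2 bonded to N6 and C8 bearing H8. In the products, ethene stands apart, and C4 holds both N6 and an amino group made from N1 and the former H8. So N6-C4 and H8-N1 form, while C8-H8 and C2-N6 break. C4-N1 drops to a single bond and C2-C8 rises to a double bond. The reacting atoms N1, C4, N6, C2, C8 and H8 close a ring of six at the transition state.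

How far has each bond come in that ring? On the new bond to carbon, N6-C4 has made 78% of its change in bond order at the transition state. On the hydrogen leaving C8, C8-H8 has made 60% of its change in bond order. The comparison we were asked for: at the transition state, N6-C4 is further along than C8-H8. What of the bond that releases ethene? There C2-N6 has made 22% of its change in bond order at the transition state.

How high is the saddle point? The calculation gives a barrier of 58.0 kcal/mol above the separate reactants. For the balance between the two sides we have a reaction energy that comes to 13.2 kcal/mol. The way back has a reverse barrier of 44.7 kcal/mol above the separate products.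

Answer: a barrier of 58.0 kcal/mol above the separate reactants at B3LYP-D3/TZVP; N6-C4 further along than C8-H8 at the transition state.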